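In `CN(C)[C:2](=O)[O:5]/[CH:6]=[CH:1]\[CH:4]=[N:9]\C>>CN(C)[C:2](=O)[N:9](C)/[CH:4]=[CH:1]\[CH:6]=[O:5]`, N9-C2 forms and O5-C2 breaks: the carbamoyl carbon C2 passes from oxygen O5 to the imine nitrogen N9. The starting molecule is an open chain of five atoms, O5, C6, C1, C4 and N9, with a carbamate at one end and an imine at the other. Besides its bond to O5, C2 carries a carbonyl oxygen and a dimethylamino group. O5 sits on C6, which is joined by a double bond to C1; C1 is joined by a single bond to C4, and C4 by a double bond to N9, which bears a methyl group. C6, C1 and C4 each carry one hydrogen and no other substituent. In the same step, C6-O5 rises to a double bond, C1-C6 drops to a single bond, C4-C1 rises to a double bond and N9-C4 drops to a single bond. The product carries a urea at N9, which now bears C2, its methyl group and C4, and an aldehyde at C6, with O5 as its oxygen.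

We have computed 36 reactions of this reaction's class ourselves and counted them into a card (a summary in numbers, counted over reactions of one class); as drawn, each of them is a 1,5-shift of an acyl group from oxygen to nitrogen; without exception they start from a 3-(methylimino)prop-1-enyl carboxylate, carbonate, carbamate or thiocarbonate, a 3-(methylimino)prop-1-enyl acetate with a group at position 2, a 3-iminoprop-1-enyl acetate with a carbon group other than methyl on nitrogen, or a 3-(methylimino)prop-1-enyl carboxylate with methyl at position 1 (the carbon that bears oxygen) and a carbon group at position 3 (the imine carbon). Electronic energies throughout, at ωB97M-V/def2-TZVP//B3LYP-D3(BJ)/def2-SVP in the gas phase; barriers are measured from the minimum at the reactant end of the path. The card's median barrier is 10.2 kcal/mol, and eight of ten of its barriers lie between 7.3 kcal/mol and 15.5 kcal/mol. How far the median of the others carries as an estimate, the members show: left out in turn and given it, they are missed by 2.1 kcal/mol on the mean; for 58% of them it lies within two kcal/mol. Estimated from the other members alone, this reaction's barrier is 10.1 kcal/mol. Computed, this reaction's barrier comes to 16.2 kcal/mol. Against the card's middle eight tenths this barrier lies over the span's upper end. The estimate is 6.1 kcal/mol too low; this miss is larger than the card's mean error, 2.1 kcal/mol. At the saddle point, for N9-C2 the card's middle eight tenths run from 1.83 Å to 1.88 Å, the card's estimate is 1.84 Å, the calculated length 1.86 Å; for O5-C2 the card's middle eight tenths run from 1.50 Å to 1.60 Å, the card's estimate is 1.54 Å, the calculated length 1.56 Å.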